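`COC(=O)[C:6]#[N+:4][N-:9]C.CO[C@@H](C)[CH:3]=[O:5]`

The ester group sits on C6, the carbon end of the nitrile imine, and a methyl group sits on N9 at the other end. N4 stands between them, drawn with the positive charge, while N9 is drawn with the negative one. In the aldehyde, C3 carries a hydrogen and is double-bonded to O5, and next to C3 stands a stereocentre bearing a methoxy group and a methyl group. The whole step: `COC(=O)[C:6]#[N+:4][N-:9]C.CO[C@@H](C)[CH:3]=[O:5]>>COC(=O)[C:6]1=[N:4][N:9](C)[C@H:3]([C@H](C)OC)[O:5]1`.

The step drawn here, read from left to right, is a 1,3-dipolar cycloaddition of a nitrile imine to a carbonyl group.

Two bonds form, C6-O5 and N9-C3. O5-C3 drops to a single bond, and C6-N4 drops from a triple to a double bond. The drawn product has a five-membered ring holding C6, N4, N9, C3 and O5, and C3 is drawn as a new stereocentre.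

How high is the climb to the saddle point of this step? And when someone says "the barrier", which kind of energy is meant, and counted from where?

Here the level is ωB97M-V/def2-TZVP//B3LYP-D3(BJ)/def2-SVP in the gas phase, energies are told in electronic energy and a barrier is measured from the separated molecules, save where something else is named. Start with the bare electronic energy: the two molecules reach the saddle point with a barrier that comes to 5.5 kcal/mol in electronic energy above the separated molecules at ωB97M-V/def2-TZVP//B3LYP-D3(BJ)/def2-SVP in the gas phase.

Now go through the kinds of energy, one at a time. Zero-point energy brings a barrier that comes to 6.7 kcal/mol in electronic energy with zero-point energy above the separated molecules at ωB97M-V/def2-TZVP//B3LYP-D3(BJ)/def2-SVP in the gas phase.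

The enthalpy of activation is the heat taken up at constant pressure, per mole, in going from the starting molecules to the transition state. For this step the computed value is a barrier that comes to 6.2 kcal/mol in enthalpy above the separated molecules at ωB97M-V/def2-TZVP//B3LYP-D3(BJ)/def2-SVP in the gas phase.

Free energy comes next, with a barrier that comes to 19.4 kcal/mol in free energy (harmonic, 1 atm) above the separated molecules at ωB97M-V/def2-TZVP//B3LYP-D3(BJ)/def2-SVP in the gas phase. Changing the treatment of the low modes gives a barrier that comes to 20.5 kcal/mol in free energy (low modes after Grimme, 1 atm) above the separated molecules at ωB97M-V/def2-TZVP//B3LYP-D3(BJ)/def2-SVP in the gas phase. The standard state is the last switch, and the harmonic treatment then has a barrier that comes to 17.5 kcal/mol in free energy (harmonic, 1 M) above the separated molecules at ωB97M-V/def2-TZVP//B3LYP-D3(BJ)/def2-SVP in the gas phase. My working number for this step in free energy is a barrier that comes to 18.6 kcal/mol in free energy (low modes after Grimme, 1 M) above the separated molecules at ωB97M-V/def2-TZVP//B3LYP-D3(BJ)/def2-SVP in the gas phase.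

What about the starting point of the count? The two partners also form a complex, the minimum at the reactant end of the path. From that minimum the saddle point stands at a barrier that comes to 9.8 kcal/mol in electronic energy above the complex of the two partners at ωB97M-V/def2-TZVP//B3LYP-D3(BJ)/def2-SVP in the gas phase. In free energy the same minimum carries a barrier that comes to 11.8 kcal/mol in free energy (low modes after Grimme, 1 M) above the complex of the two partners at ωB97M-V/def2-TZVP//B3LYP-D3(BJ)/def2-SVP in the gas phase.

Both zeros belong to one and the same saddle point. And how far apart do they lie? Counted from the complex of the two partners the barrier in electronic energy at B3LYP-D3(BJ)/def2-SVP in the gas phase is 6.4 kcal/mol higher than counted from the separated molecules. The depth of the complex is no sharp number here: in a double-zeta basis close partners borrow each other's basis functions, and that lowers both the complex and the transition state by a few kcal/mol against the separated molecules.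

Where does the step lead? The step has a reaction energy that comes to -47.4 kcal/mol in electronic energy between the minima at the two ends of the path at B3LYP-D3(BJ)/def2-SVP in the gas phase. The main level has a reaction energy that comes to -53.9 kcal/mol in electronic energy between the minima at the two ends of the path at ωB97M-V/def2-TZVP//B3LYP-D3(BJ)/def2-SVP in the gas phase.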